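How high is the barrier when an aryl radical closes onto its own allyl group? Take the reaction as drawn: `[CH2:3]=[CH:2]CN(C(=O)c1c(Cl)cc(cc1)Cl)c1c(nn(CC)[c:1]1)C(=O)Nc1ccccc1>>O=C(c1ccc(Cl)cc1Cl)N1c2c(C(Nc3ccccc3)=O)nn([c:1]2[CH2:3][CH:2]C1)CC`. The drawing shows a closure of a six-membered ring by an aryl radical on an allyl group.

What do you see at the reacting atoms? C1 carries the unpaired electron and sits in a five-membered ring with two nitrogens, bonded to the nitrogen that bears the ethyl group. The neighbouring ring carbon holds the amide nitrogen, and that nitrogen carries the allyl group and the dichlorobenzoyl group. C2 and C3 are the two alkene carbons of the allyl group, with C3 as its methylene end.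

Which bonds change? C3-C1 forms. C3-C2 becomes a single bond, and in the product the unpaired electron sits on C2.

What is the alkene bond like in the reactant? You begin with C3-C2 at 1.32 Å at the reactant end. How far apart are the two carbons of the new bond at the transition state, and what has become of the alkene bond there? The optimised structure has C3-C1 measuring 2.36 Å in the transition structure, beside C3-C2 measuring 1.35 Å at the saddle. And in the product? The new ring holds C3-C1 at 1.49 Å at the product end of the path, beside C3-C2 at 1.50 Å at the path's end.

Now for the energies, note that gas-phase electronic energy is meant, counted from the minimum on the reactant side. A neural network potential named OrbMol v2 gave energies and structures. So how high is the climb? The computation finds a barrier that comes to 2.4 kcal/mol. And where does the step finish? You are looking at a -44.4 kcal/mol reaction energy between the two end minima. The barrier is that of one starting conformer. The potential imitates ωB97M-V/def2-TZVPD.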